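`COC[C:8](c1ccoc1)=[O+:9][BH3-:3]`

Straight from the drawing: C8 is a carbonyl carbon with a methoxymethyl group and a furan ring on it, and its oxygen, O9, carries the boron atom B3: `COC[C:8](c1ccoc1)=[O+:9][BH3-:3]>>COC[C@H:8](c1ccoc1)[O:9][BH2:3]`. As drawn, from left to right, this step is a hydride shift from boron to carbon in the Lewis adduct of a borane and a carbonyl compound.

In the reactant, C8 has three neighbours: O9 through a double bond, the methylene carbon of the side chain and one ring carbon of the furan. Along the side chain, that methylene carbon leads to the ether oxygen and then to a methyl group. The furan is a five-membered ring of four carbons and one oxygen. The ring carbon that carries the carbonyl group is separated from the ring oxygen by one ring carbon on the shorter way round. As drawn, O9 has a formal positive charge and B3 a formal negative charge, so the adduct is neutral overall. B3 carries three hydrogens, and H3 is the one that moves.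

The B3-H3 bond breaks, H3-C8 is the new bond, and C8-O9 drops to a single bond, all in the same step. B3 and C8 are both bonded to O9, so H3 goes from one atom to another that shares a neighbour with it. B3-O9 is drawn as a single bond on both sides of the arrow. The side chain and the furan have no bond on the list of changes.

In the product, `[BH2:3][O:9][C@H:8](COC)c1ccoc1`, the formal charges are gone. C8 now bears the former H3 and is a stereocentre, drawn as one configuration, O9 links C8 to B3, and B3 has two hydrogens.

Electronic energies in the gas phase, barriers from the reactant at its lowest located minimum; both levels on geometries from B3LYP-D3(BJ)/def2-SVP. At B3LYP/def2-SVP this step's barrier is 19.4 kcal/mol, at B3LYP-D3(BJ)/def2-SVP 17.4 kcal/mol: a move by -2.0 kcal/mol. In its class, 30 steps computed alike, the same change comes to -1.0 kcal/mol in the median and to between -1.8 kcal/mol and -0.7 kcal/mol in eight of ten: this step lies under the lower end of that span. Add the class's median to a barrier at B3LYP/def2-SVP: in eight of ten or more of these steps the sum lay within 0.8 kcal/mol of the barrier at B3LYP-D3(BJ)/def2-SVP; on a next step of the class allow for as much. Held against this step: the sum, 18.4 kcal/mol, lies 1.0 kcal/mol from the barrier at B3LYP-D3(BJ)/def2-SVP, 17.4 kcal/mol: outside the allowance.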